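`C[C:4]([O:7][CH2:5][CH3:6])=[O:8]`

Take the bonds H6-O8, H6-C6 and C5-O7, and find them in the step as drawn: `C[C:4]([O:7][CH2:5][CH3:6])=[O:8]>>[CH2:6]=[CH2:5].C[C:4](=[O:7])[OH:8]`. The step drawn here, read from left to right, is an ester pyrolysis (syn elimination of an acid from a carboxylic or carbonic ester).

What do you have on the left? One molecule, ethyl acetate, `[CH3:6][CH2:5][O:7][C:4](C)=[O:8]`. And on the right? Two molecules: ethylene, `[CH2:6]=[CH2:5]`, and acetic acid, `C[C:4](=[O:7])[OH:8]`. Which bond is new on the product side? H6-O8 forms, and you find the former H6 on O8, the carbonyl oxygen of the ester. Which bonds are gone? H6-C6 breaks, taking H6 from the methyl carbon C6 of the ethyl group, and C5-O7 breaks, parting the methylene carbon C5 from the ester oxygen O7. Now compare the drawn bond types: C6-C5 rises to a double bond, O7-C4 rises to a double bond, and C4-O8 drops to a single bond. What sits at the reacting atoms? C4 bears a methyl group, while C5 and C6 bear hydrogen atoms and no substituent.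

Each reaction energy is the difference between the separate, relaxed molecules of the two sides: what the product side has, less what the reactant side has; the geometries, the harmonic frequencies and the energies all come from one level, B3LYP-D3(BJ)/def2-SVP in the gas phase; the class is one in which one molecule becomes two. The electronic reaction energy of this step, 23.0 kcal/mol, becomes 19.6 kcal/mol with zero-point energy: the correction amounts to -3.4 kcal/mol. Zero-point energy is what vibrations hold even at absolute zero; where one molecule splits, some of its vibrations turn into translation and rotation of the two parts, which takes from the product side's zero-point energy. For the 8,144 computed steps of whatever class in which one molecule becomes two, the largest with 24 non-hydrogen atoms, around a median of -3.8 kcal/mol, four in five of the corrections lie from -5.0 kcal/mol to -2.4 kcal/mol; without a class to go by, the estimate is the electronic reaction energy less 3.8 kcal/mol, give or take 1.4 kcal/mol. In this class by itself 226 steps are counted: a median correction of -3.0 kcal/mol, with four in five from -3.5 kcal/mol to -2.4 kcal/mol; this step's own correction lies inside that range. The finer rule puts the reaction energy with zero-point energy of a further step of the class at its electronic reaction energy less 3.0 kcal/mol, margin 0.6 kcal/mol, that range's farthest reach from its median; both margins are on the correction between the two kinds of energy, neither on the level's own error. This step by the coarser rule: 19.2 kcal/mol, against 19.6 kcal/mol from the calculation, a gap of 0.4 kcal/mol, inside that rule's margin of 1.4 kcal/mol. The class's rule, worked likewise: 23.0 kcal/mol less 3.0 kcal/mol gives 20.0 kcal/mol, 0.4 kcal/mol from the computed 19.6 kcal/mol, inside the class's margin of 0.6 kcal/mol; the two estimates are equally close.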